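The forecaster in this case could see the structures, the bonds that change, the level and the medium, and could see no number of the calculation. The step as drawn is `CCC[CH2:9][OH:7].FC(F)[C:6](C(F)(F)F)=[O:1]>>CCC[CH:9]=[O:7].FC(F)[C@H:6](C(F)(F)F)[OH:1]`. The step drawn here, read from left to right, is an uncatalysed transfer of two hydrogens from an alcohol to a carbonyl group. Partner A is `CCC[CH2:9][OH:7]`, which bears H7, O7, H9 and C9, and partner B is `[O:1]=[C:6](C(F)F)C(F)(F)F`, which bears O1 and C6. Read from the drawing, C9 carries O7 and H9, O7 carries H7, and C6 is doubly bonded to O1. C6 also carries a difluoromethyl group and a trifluoromethyl group. Across the arrow, H9 moves from C9 to C6 and H7 moves from O7 to O1. Bonds H9-C6 and H7-O1 form, while H9-C9 and O7-H7 break. C9-O7 rises to a double bond and C6-O1 drops to a single bond. What stayed hidden is everything that needs a number: how high the step stands, how long the bonds are at the saddle point, and how far each has changed there.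

The forecaster reasoned that H9 would leave a carbon only modestly activated, and that this hydride transfer should carry a high intrinsic cost. The forecaster argued that the two fluorinated groups should make C6 an eager acceptor of H9. Those groups were also expected to lower the barrier and to give the step a strong driving force. The forecaster reasoned that the same groups would make O1 a poorer acceptor of H7. The proton should then sit roughly midway between the two oxygens, with the forming bond H7-O1 a bit longer than a normal hydroxyl bond and the breaking bond O7-H7 stretched moderately. The forecaster judged that the driving force would pull the saddle point earlier, while the intrinsic cost should keep it from being genuinely early. The forecaster concluded that the transition state would be central. The forecaster inferred from the same balance a definite barrier above the complex of the two partners.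

From here on the account is the calculation's: the level is ωB97M-V/def2-TZVP//B3LYP-D3(BJ)/def2-SVP in the gas phase, the energies are given in electronic energy and a barrier is counted from the complex of the two partners, unless something else is named. The path has a single stage, and the saddle point has a single imaginary frequency of 1086i cm-1. The climb to that saddle point comes out as a 25.8 kcal/mol barrier in electronic energy above the complex of the two partners at ωB97M-V/def2-TZVP//B3LYP-D3(BJ)/def2-SVP in the gas phase. The blind forecast of 30.0 kcal/mol for the barrier in electronic energy above the complex of the two partners at ωB97M-V/def2-TZVP//B3LYP-D3(BJ)/def2-SVP in the gas phase came out 4.2 kcal/mol too high. The step as a whole has a reaction energy that comes to -15.8 kcal/mol in electronic energy between the minima at the two ends of the path at ωB97M-V/def2-TZVP//B3LYP-D3(BJ)/def2-SVP in the gas phase.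

The next question is where the proton stands. At the reactant end, O7 holds H7 with an O7-H7 distance of 0.97 Å at the reactant end of the path. At the product end, O1 holds the former H7 with an H7-O1 distance of 0.98 Å at the product end of the path. The saddle point has an H7-O1 distance of 1.34 Å at the transition state, and the forecast of 1.15 Å for H7-O1 came out 0.19 Å too short. The same structure has an O7-H7 distance of 1.09 Å; the forecast of 1.28 Å for O7-H7 came out 0.19 Å too long.

H9 is the other atom in transit. It has an H9-C9 distance of 1.11 Å at the reactant end of the path and, at the other end of the path, an H9-C6 distance of 1.10 Å at the product end of the path. Between these ends stands the saddle point, with an H9-C9 distance of 1.36 Å at the transition state and an H9-C6 distance of 1.32 Å.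

For the electronic structure of the saddle point, the bond orders are of Wiberg's kind, in the IAO basis and the charges are IAO charges, at B3LYP-D3(BJ)/def2-SVP. The bonds to H9 carry a bond order of 0.44 for H9-C9 at the transition state and a bond order of 0.47 for H9-C6. The bonds to H7 carry a bond order of 0.56 for O7-H7 and a bond order of 0.30 for H7-O1. The two carbon-oxygen bonds carry a bond order of 1.28 for C9-O7 and a bond order of 1.37 for C6-O1. How far have the bonds come at this point? H9-C9 stands at 54% of its change in bond order, and H9-C6 stands at 51% of its change in bond order. H9-C9 and H9-C6 are about equally far along at the transition state. On the proton side, O7-H7 stands at 39% of its change in bond order at the transition state, and H7-O1 stands at 40% of its change in bond order. H7-O1 and O7-H7 are about equally far along at the transition state. The four forming and breaking bonds have made 46% of their change in bond order on average at the transition state. As for the place of the saddle point on the path, the blind forecast that the transition state would be central holds: the saddle point is central.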